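`CO[C:8]1=[N:4][C@@H:7](c2ccc(Br)cc2)[CH2:1]1`

Exam question: what does exchanging the group on C7 do to the ring opening of `CO[C:8]1=[N:4][C@@H:7](c2ccc(Br)cc2)[CH2:1]1` and of `COC1=N[C@H](C2OCCO2)C1`?

Both reactants hold a four-membered ring of three carbons and one nitrogen. A methoxy group sits on C8, and C1 is a ring methylene carbon bonded to both C8 and C7. N4 joins C8 to C7. C7 carries one hydrogen and the group that varies: a para-bromophenyl ring in one member, a dioxolane ring in the other. The labelled change for the 4-bromophenyl member is `CO[C:8]1=[N:4][C@@H:7](c2ccc(Br)cc2)[CH2:1]1>>CO[C:8](/[N:4]=[CH:7]/c1ccc(Br)cc1)=[CH2:1]`. C1-C7 breaks, C1-C8 rises to a double bond, N4-C7 rises to a double bond, and C8-N4 drops to a single bond. The varied group stands directly on C7, an atom that loses a bond in this step. The products are the open chains `[CH2:1]=[C:8](/[N:4]=[CH:7]/c1ccc(Br)cc1)OC` and `[CH2:1]=[C:8](/[N:4]=[CH:7]/C1OCCO1)OC`, where C1 is a terminal methylene carbon on C8 and C7 still carries the varied group.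

From the structures one would expect a group on C7 to feel the breaking bond directly. The forecaster pictured the aryl ring overlapping with the orbital developing on C7. It reasoned that this conjugation would persist into the product and would lower the barrier. The para bromine was expected to have a small net effect beside that of the ring. The forecaster judged that the dioxolane group would have no pi system to offer and would act as a saturated substituent. The forecaster expected the 4-bromophenyl member to have the lower barrier, by an amount typical of swapping a conjugating aryl group for a saturated one.

Unless something else is named, an energy here is an electronic energy at ωB97M-V/def2-TZVP on geometries from B3LYP-D3(BJ)/def2-SVP in the gas phase, and a barrier is counted from the reactant at its lowest located minimum. The blind forecast that the 4-bromophenyl member would have the lower barrier holds: the barrier in electronic energy above the reactant at its lowest located minimum at ωB97M-V/def2-TZVP//B3LYP-D3(BJ)/def2-SVP in the gas phase for the 4-bromophenyl member, 33.8 kcal/mol, is lower than that for the 1,3-dioxolan-2-yl member, 41.4 kcal/mol. On the size of the effect, the blind forecast of 3.0 kcal/mol for the gap by which the 4-bromophenyl member would lie below the other, both barriers taken in electronic energy above the reactant at its lowest located minimum at ωB97M-V/def2-TZVP//B3LYP-D3(BJ)/def2-SVP in the gas phase, came out 4.6 kcal/mol too small. Set side by side, the barrier in electronic energy above the reactant at its lowest located minimum at ωB97M-V/def2-TZVP//B3LYP-D3(BJ)/def2-SVP in the gas phase of the 4-bromophenyl member lies 7.6 kcal/mol below that of the 1,3-dioxolan-2-yl member.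

Next come the two transition states. For their bonds, bond orders are Wiberg bond orders in the IAO basis, at B3LYP-D3(BJ)/def2-SVP. C7 bears the varied group and is one end of the breaking bond. How far has C1-C7 come in each member? The share of its change in bond order that C1-C7 has made at the transition state of the 1,3-dioxolan-2-yl member, 47%, and that at the transition state of the 4-bromophenyl member, 49%, are about the same. And where on the path does each saddle point stand? The transition state is central in both members.

Both steps end in an open chain with C7 doubly bonded to N4. Where do they end in energy? The reaction energy in electronic energy between the separate, relaxed molecules of the two sides at ωB97M-V/def2-TZVP//B3LYP-D3(BJ)/def2-SVP in the gas phase for the 1,3-dioxolan-2-yl member, 9.1 kcal/mol, is higher than that for the 4-bromophenyl member, 1.1 kcal/mol.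

One more pair of barriers remains, taken on the same geometries. The barrier in electronic energy above the reactant at its lowest located minimum at B3LYP-D3(BJ)/def2-SVP in the gas phase for the 1,3-dioxolan-2-yl member, 38.1 kcal/mol, is higher than that for the 4-bromophenyl member, 28.6 kcal/mol.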